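`CC(C)(c1ccco1)[C:6]#[CH:5].C[BH:8]C>>CC(C)(c1ccco1)[C:6](=[CH2:5])[B:8](C)C`

`CC(C)(C1CC1)[C:6]#[CH:5].C[BH:8]C>>CC(C)(C1CC1)[C:6](=[CH2:5])[B:8](C)C`

The pair shown is made of two reactions of a single class: from left to right as drawn, a hydroboration of an alkyne by a free monomeric borane, boron and hydrogen adding to one side over four centres each time.

Both reactions share the borane on the left-hand side, with B8 carrying two methyl groups and H8, and both share the terminal alkyne unit, C5 bearing its hydrogen and joined by a triple bond to C6. C6 is bonded to a quaternary carbon that also carries two methyl groups. On the right-hand side of each reaction stands one molecule, an alkene. For the 2-furyl member and the cyclopropyl member alike, the right-hand side has two bonds that the left-hand side lacks: C6-B8, which places boron on the internal alkene carbon, and C5-H8, which makes C5 a terminal methylene carbon. B8-H8 is gone, and C6-C5 is drawn as a double bond where the left-hand side has a triple bond. The one group changed is the third substituent on the quaternary carbon: a furan ring joined through its carbon next to oxygen in the 2-furyl member, a three-membered carbon ring in the cyclopropyl member. This group stands on the quaternary carbon on both sides of each reaction, with that one carbon between the group and C6.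

Reactants and products keep their gas-phase structures, and the solvent model is applied to these in a single-point calculation; a reaction energy is, for both members, the difference between the separate, relaxed molecules of the two sides, left-hand side subtracted from right-hand side; a difference of 1.0 kcal/mol or less is too close to call; above that, the lower reaction energy is the more negative or less positive one; neither the kind of energy nor the level changes: each number is an electronic reaction energy at B3LYP-D3(BJ)/def2-SVP.

In the gas phase, -51.7 kcal/mol is computed as the reaction energy of the 2-furyl member, -46.5 kcal/mol as that of the cyclopropyl member; the two differ by 5.2 kcal/mol, with the 2-furyl member the lower.

In a conductor-like polarizable continuum model of toluene the 2-furyl member shows a reaction energy of -50.8 kcal/mol, the cyclopropyl member one of -45.4 kcal/mol, so that the 2-furyl member lies 5.4 kcal/mol lower.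

On paper, the cyclopropyl member's reaction forwards and the 2-furyl member's backwards add up to an exchange, whose energy is the cyclopropyl member's reaction energy less the 2-furyl member's.

Putting the conductor-like model of toluene in place of the gas phase shifts the 2-furyl member's reaction energy by +0.9 kcal/mol and the cyclopropyl member's by +1.1 kcal/mol; that takes the difference from +5.2 kcal/mol to +5.4 kcal/mol: a change of 0.2 kcal/mol.

For 75 pairs from 50 reactions of the class, by size, reaction energies shift by 1.1 kcal/mol in the median and differences change by 0.2 kcal/mol; eight in ten differences change by no more than 0.2 kcal/mol; ranking is possible in the gas phase for 50 pairs: in the conductor-like model of toluene the ranking comes out the same in 49, opposite in none, too close to call in 1; this pair was itself counted.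

On a further pair from this class, take the difference in the conductor-like model of toluene to be its value in the gas phase: within 0.2 kcal/mol of that value eight times out of ten; the lower member stays the lower in 49 of 50 pairs that can be ranked; the 0.2 kcal/mol of a difference compares with 1.1 kcal/mol for a reaction energy on its own: at least double; agreement between the two settings is counted; the accuracy of the continuum model is a separate matter.

This pair: a change of 0.2 kcal/mol in the difference, within the 0.2 kcal/mol that covers eight pairs in ten; and the 2-furyl member keeps the lower reaction energy from the gas phase to the conductor-like model of toluene.

How often such an estimate holds was counted on some computed cases of the class; for further cases it may hold less often.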